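In the reactant of `CO[C:3]1=[N:9][C@H:2](C(C)=O)[CH2:7]1>>CO[C:3](/[N:9]=[CH:2]\C(C)=O)=[CH2:7]`, a methoxy group stands on C3 and an acetyl group stands on C2. Those two carbons belong to a four-membered ring completed by N9 and C7: C3 carries a double bond to N9, N9 is singly bonded to C2, C2 is singly bonded to C7, and C7 is singly bonded back to C3. C2 also bears one hydrogen and is the stereocentre of the ring, while C7 is a methylene carbon with two hydrogens. The carbonyl carbon of the acetyl group is attached directly to C2 and lies outside the ring; the methoxy oxygen is attached directly to C3.

On the product side no ring remains. An open chain runs from a methylene end, C7, through C3, which still carries the methoxy group, to N9, and on to C2, which still carries the acetyl group and its one hydrogen.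

Setting the two sides against each other gives the changes at the ring. C7-C2 breaks. C7-C3 rises to a double bond. N9-C2 rises to a double bond. C3-N9 drops to a single bond. Every bond of the ring thus changes in the same step, and the one carbon-nitrogen double bond of the reactant gives way to two double bonds in the chain. The stereocentre at C2 is lost with the ring. No hydrogen changes its carbon, and both substituents stay on the atoms that bore them. The saddle point on this path has the acetyl carbonyl group s-trans to the forming N9-C2 double bond.

No structure was relaxed in a solvent: each number there rests on single points at the gas-phase geometries and is set against the gas phase; energies are electronic, at B3LYP-D3(BJ)/def2-SVP, the barrier counted from the minimum at the reactant end of the path; 0.5 kcal/mol or less counts as about the same. The calculation assigns this opening of the ring a barrier of 32.2 kcal/mol in the gas phase. In the conductor-like model acetonitrile raises the barrier by 0.3 kcal/mol and toluene raises it by 0.2 kcal/mol: both count as about the same as in the gas phase. In SMD acetonitrile raises the barrier by 1.4 kcal/mol and toluene raises it by 1.1 kcal/mol. The two continuum models part most for acetonitrile: SMD gives a barrier 1.1 kcal/mol higher than the conductor-like model. By charge is meant the IAO charge. The labelled atoms are C2, C3, C7 and N9, the ring atoms of the reactant as drawn: C7-C2 breaks, C7-C3 rises to a double bond, N9-C2 rises to a double bond, and C3-N9 drops to a single bond. Signs aside, the labelled atoms bear about as much charge at the transition state as at the reactant end of the path. Take 100 steps computed alike whose labelled atoms bear about as much charge, signs aside, at the transition state: acetonitrile in the conductor-like model lowers the barrier in 51 of them, leaves it about the same in 33 and raises it in 16; this step is among the 33 with about the same barrier; in SMD acetonitrile raises this step's barrier.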